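The starting material is a four-membered ring ketone with an acetyl group on one ring carbon and a fluorine on another, and the step as drawn is `CC(=O)[C:9]1=[CH:5][C:3](=O)[C@@H:2]1F>>CC(=O)/[C:9]([CH:5]=[C:3]=O)=[CH:2]/F`. Walk round the ring. C9 carries the acetyl group and is double-bonded to C5, which bears a hydrogen. C3 is the ketone carbon. C2 sits between C3 and C9 and carries a hydrogen and the fluorine. The fluorine therefore stands on one end of the single bond that breaks, and the acetyl group stands on the neighbouring ring atom, C9.

Lay the two sides against each other. C3-C2 breaks. C3-C5 rises to a double bond, C9-C2 rises to a double bond, and C5-C9 drops to a single bond. On the right, C3 has double bonds to both C5 and its oxygen, while C2 carries the fluorine on a new carbon-carbon double bond, with the acetyl group at the other end of that bond. As drawn, from left to right, this step is an electrocyclic ring opening of a cyclobutenone to a vinylketene.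

A barrier quoted in a paper is always a barrier at some level, so I want to see this one at several. In the calculation, the saddle point and the minima on both sides were optimised at B3LYP-D3(BJ)/def2-SVP in the gas phase, and each other level is a single point on those structures. How high does each level put this saddle point? What reaction energy comes with each? And how far does each barrier stand from the one at the level of the optimisation?

Unless something else is named, an energy here is an electronic energy at B3LYP-D3(BJ)/def2-SVP in the gas phase, and a barrier is counted from the reactant at its lowest located minimum. The optimisation level itself gives a barrier in electronic energy above the reactant at its lowest located minimum at B3LYP-D3(BJ)/def2-SVP in the gas phase that comes to 32.8 kcal/mol. The first single point yields a barrier in electronic energy above the reactant at its lowest located minimum at B3LYP/def2-SVP//B3LYP-D3(BJ)/def2-SVP in the gas phase that comes to 33.2 kcal/mol. Next comes a barrier in electronic energy above the reactant at its lowest located minimum at B3LYP/6-31G(d)//B3LYP-D3(BJ)/def2-SVP in the gas phase that comes to 33.7 kcal/mol. A different functional name appears with a barrier in electronic energy above the reactant at its lowest located minimum at M06-2X/6-31G(d)//B3LYP-D3(BJ)/def2-SVP in the gas phase that comes to 36.3 kcal/mol. The list of barriers closes with a barrier in electronic energy above the reactant at its lowest located minimum at ωB97X-D/def2-TZVP//B3LYP-D3(BJ)/def2-SVP in the gas phase that comes to 36.7 kcal/mol.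

Now the product side, taken in the same order. The optimisation level gives a reaction energy of -12.0 kcal/mol in electronic energy between the separate, relaxed molecules of the two sides at B3LYP-D3(BJ)/def2-SVP in the gas phase. The first single point yields a reaction energy of -11.4 kcal/mol in electronic energy between the separate, relaxed molecules of the two sides at B3LYP/def2-SVP//B3LYP-D3(BJ)/def2-SVP in the gas phase. Next stands a reaction energy of -9.5 kcal/mol in electronic energy between the separate, relaxed molecules of the two sides at B3LYP/6-31G(d)//B3LYP-D3(BJ)/def2-SVP in the gas phase. Then comes a reaction energy of -9.0 kcal/mol in electronic energy between the separate, relaxed molecules of the two sides at M06-2X/6-31G(d)//B3LYP-D3(BJ)/def2-SVP in the gas phase. The final entry is a reaction energy of -7.7 kcal/mol in electronic energy between the separate, relaxed molecules of the two sides at ωB97X-D/def2-TZVP//B3LYP-D3(BJ)/def2-SVP in the gas phase.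

That leaves the distance of each barrier from the optimisation level, again in the same order. Going from B3LYP-D3(BJ)/def2-SVP to B3LYP/def2-SVP//B3LYP-D3(BJ)/def2-SVP, in electronic energy in the gas phase, moves the barrier, counted from the reactant at its lowest located minimum, by 0.4 kcal/mol, which counts as about the same. Next, going from B3LYP-D3(BJ)/def2-SVP to B3LYP/6-31G(d)//B3LYP-D3(BJ)/def2-SVP, in electronic energy in the gas phase, moves the barrier, counted from the reactant at its lowest located minimum, by 0.9 kcal/mol, which counts as about the same. Then, going from B3LYP-D3(BJ)/def2-SVP to M06-2X/6-31G(d)//B3LYP-D3(BJ)/def2-SVP, in electronic energy in the gas phase, raises the barrier, counted from the reactant at its lowest located minimum, by 3.5 kcal/mol. Finally, going from B3LYP-D3(BJ)/def2-SVP to ωB97X-D/def2-TZVP//B3LYP-D3(BJ)/def2-SVP, in electronic energy in the gas phase, raises the barrier, counted from the reactant at its lowest located minimum, by 3.9 kcal/mol.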